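Question: for the step `C[CH:7](C[C:5](C#N)=[O:3])[CH2:4][OH:8]>>C[CH:7]1C[C:5]1(C#N)[OH:3].[O:8]=[CH2:4]`, how high is the barrier, what does the transition state look like, and how did a forecast made from the structures alone come out?

The forecaster could see the drawn structures, the list of bonds that change, and the level and medium that were to be used. No energy, no length and no bond order was available to it. The reactant `C[CH:7]([CH2:4][OH:8])C[C:5](=[O:3])C#N` carries a hydroxymethyl group on C7 and, one methylene group further along the chain, a carbonyl carbon C5 that also bears a cyano group. The products are `C[CH:7]1C[C:5]1([OH:3])C#N`, with a ring of three carbon atoms, and `[CH2:4]=[O:8]`. Four bonds are made or broken. C7-C5 forms and closes the small ring. O3-H8 forms on the former carbonyl oxygen. C7-C4 breaks, and O8-H8 breaks. The atoms O8, H8, O3, C5, C7 and C4 make up a ring of six in the transition state.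

The forecaster reasoned that the hydrogen would cross from O8 to O3 while the carbon skeleton rearranges in one cyclic array. It thought that the cyano group would make C5 easier to attack. It thought that the methyl group on C7 would help a little as the bond to C4 loosens. Against this the forecaster argued that a whole carbon-carbon single bond would have to be given up. It reasoned that a three-membered ring would have to be built in the same move. It also expected the hydrogen transfer to be poorly aligned. From these costs the forecaster concluded that the barrier should lie above that of an ordinary fragmentation of this cyclic type. On geometry, the forecaster expected the departing carbon-carbon bond to be clearly stretched at the saddle point. It expected the hydrogen to sit roughly midway between the two oxygen atoms. The forecaster judged that the transition state would be central.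

Now the calculation, starting with the geometry. At the start of the path the calculation gives C7-C4 at 1.55 Å at the reactant end of the path and O8-H8 at 0.97 Å. The saddle point shows 1.97 Å for C7-C5 and 1.21 Å for O3-H8 and 2.30 Å for C7-C4 and 1.19 Å for O8-H8 at the transition state. The closed ring and the new hydroxyl group then show C7-C5 at 1.53 Å at the product end of the path and O3-H8 at 0.98 Å.

How far has each bond changed at the saddle point? A word on the measures used: the bond orders are of Wiberg's kind, in the IAO basis and the charges are IAO charges. For the hydrogen transfer, O8-H8 has covered 50% of the way to its product bond order at the transition state, and O3-H8 has covered 49% of the way to its product bond order. For the carbon skeleton, C7-C4 has covered 63% of the way to its product bond order, and C7-C5 has covered 47% of the way to its product bond order. Over all of them, the four forming and breaking bonds have made 53% of their change in bond order on average. The calculation also finds that the path has a single stage.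

What moves as the system crosses the top? The calculation gives a single imaginary frequency of 1148i cm-1. Within that mode, O3-H8 makes up 50% of the stretching of the four forming and breaking bonds in the imaginary mode, and O8-H8 makes up 48% of the stretching of the four forming and breaking bonds in the imaginary mode. For the two carbon-carbon bonds, C7-C5 makes up 1% of the stretching of the four forming and breaking bonds in the imaginary mode, and C7-C4 makes up 1% of the stretching of the four forming and breaking bonds in the imaginary mode.

The charges tell where the electrons go. On the two oxygen atoms the calculation gives -0.55 e on O8 at the reactant end of the path and -0.34 e on O3. At the saddle point it gives -0.43 e on O8 at the transition state and -0.46 e on O3.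

The energies come next, under one convention: unless something else is named, an energy here is an electronic energy at B3LYP-D3(BJ)/def2-SVP in the gas phase, and a barrier is counted from the minimum at the reactant end of the path. The calculation gives a barrier of 58.6 kcal/mol in electronic energy above the minimum at the reactant end of the path at B3LYP-D3(BJ)/def2-SVP in the gas phase. For the whole step it gives a reaction energy of 24.6 kcal/mol in electronic energy between the minima at the two ends of the path at B3LYP-D3(BJ)/def2-SVP in the gas phase.

The verdicts remain, item by item. On the barrier: the blind forecast of 52.0 kcal/mol for the barrier in electronic energy above the minimum at the reactant end of the path at B3LYP-D3(BJ)/def2-SVP in the gas phase came out 6.6 kcal/mol too low. On the carbon-carbon distance: the blind forecast of 2.15 Å for C7-C4 at the transition state came out 0.15 Å too short, which counts as a hit. On the oxygen-hydrogen distance: the forecast of 1.25 Å for O8-H8 came out 0.06 Å too long, which counts as a hit. On the position of the saddle point along the path: the blind forecast that the transition state would be central holds: the transition state is central.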